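What changes, bond by bond, when these two molecules react, and how high is the barrier of this step: `N#C[C:7]([CH:3]=[CH2:5])=[CH2:6].N#C[C:1]#[C:2]C#N>>N#C[C:7]1=[CH:3][CH2:5][C:1](C#N)=[C:2](C#N)[CH2:6]1`?

The ring of atoms in which the bonds change has six members at the saddle point: C5, C3, C7, C6, C2 and C1, in that order round the ring, with C1 joined back to C5.

As drawn, from left to right, this step is a Diels-Alder reaction with an alkyne as the dienophile.

Let us take the two molecules one at a time. The diene is `[CH2:5]=[CH:3][C:7](=[CH2:6])C#N`, a chain of four carbons that runs C5, C3, C7, C6. C5 and C6 are its two methylene ends, C3 carries one hydrogen, and C7 carries a cyano group. As drawn, C5-C3 and C7-C6 are double bonds, and the single bond C3-C7 joins them. The alkyne is `N#C[C:1]#[C:2]C#N`, with the triple bond C1-C2 at its centre and a cyano group on each of C1 and C2. That makes three cyano groups in all, and each of them stays as drawn throughout the step.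

Now for the bonds. Two bonds form: C5-C1 joins one methylene end of the diene to one alkyne carbon, and C6-C2 joins the other methylene end to the other alkyne carbon. Within the diene, C5-C3 drops to a single bond, C7-C6 drops to a single bond, and C3-C7 rises to a double bond. In the alkyne, C1-C2 goes from a triple bond to a double bond. Every one of these changes belongs to the same step, and no bond breaks outright.

The product is `N#C[C:7]1=[CH:3][CH2:5][C:1](C#N)=[C:2](C#N)[CH2:6]1`, and what is new in it is a six-membered carbon ring. C5 and C6 are now ring methylene carbons, C3 bears one hydrogen, and C7, C1 and C2 each bear a cyano group.

In this class two molecules meet at the saddle point; level, geometries and harmonic frequencies: B3LYP-D3(BJ)/def2-SVP; ideal gases, 298.15 K, 1 atm each; barriers count from the separated molecules.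

A Gibbs free energy of activation adds to the electronic barrier the changes in zero-point energy, thermal enthalpy and, times minus the temperature, entropy.

A correction of +11.7 kcal/mol leads from 13.8 kcal/mol in electronic energy to 25.5 kcal/mol in free energy.

Two molecules become one unit at the saddle point, so free motion turns into vibration: the entropy term alone comes to +11.5 kcal/mol.

Four in five of 78 counted reactions of the class show a correction from +11.3 kcal/mol to +12.6 kcal/mol, median +12.2 kcal/mol; here it lies inside that range.

Among these reactions a correction of +12.2 kcal/mol brought the electronic barrier to the one in free energy, within a margin of 0.9 kcal/mol, in at least four cases in five.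

Here: 13.8 kcal/mol plus 12.2 kcal/mol makes 26.0 kcal/mol, against 25.5 kcal/mol computed: 0.5 kcal/mol apart, inside the margin.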